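`CC[C:4]#[N+:3][N-:8]C.Fc1ccc([C:9]#[CH:1])cc1`

You have two bonds to make, C4-C1 and N8-C9, and no bond to break outright, in this reaction: `CC[C:4]#[N+:3][N-:8]C.Fc1ccc([C:9]#[CH:1])cc1>>CC[c:4]1[n:3][n:8](C)[c:9](-c2ccc(F)cc2)[cH:1]1`. As drawn, from left to right, this step is a 1,3-dipolar cycloaddition of a nitrile imine to an alkyne. What does the nitrile imine bring? Read along its chain of three reacting atoms: C4 carries an ethyl group and is joined by a triple bond to N3, N3 bears the formal positive charge, and a single bond joins N3 to N8, which bears the formal negative charge and a methyl group. And the alkyne? Its triple bond runs between C1 and C9. C1 is the terminal carbon and carries a hydrogen, while C9 carries a phenyl ring with a fluorine para to the point of attachment. Which end meets which? The drawing pairs the ethyl-bearing C4 with the hydrogen-bearing C1, and the methyl-bearing N8 with the aryl-bearing C9. What is new in the product? You get a ring of five atoms, C4, N3, N8, C9 and C1, with both formal charges gone. C4-N3 and C1-C9 are ring bonds there, neither of them drawn triple any longer. The aryl group on C9 and the methyl group on N8 now stand on neighbouring ring atoms, and N3 carries no substituent. Electronic energies in the gas phase, barriers from the separated molecules; both levels on geometries from B3LYP-D3(BJ)/def2-SVP. This step's barrier reads 2.2 kcal/mol at B3LYP-D3(BJ)/def2-SVP and 5.9 kcal/mol at ωB97M-V/def2-TZVP, a move by +3.7 kcal/mol. Eight of ten of the 112 steps of its class computed alike show a move between +2.6 kcal/mol and +4.8 kcal/mol, with a median of +3.6 kcal/mol: this step lies inside that span. What carries over to a next step computed alike is the barrier at B3LYP-D3(BJ)/def2-SVP plus the class's median, with an allowance of 1.2 kcal/mol, as an estimate of the barrier at ωB97M-V/def2-TZVP: in the class itself that held for eight of ten or more of the steps. This step's own barriers, 2.2 kcal/mol at B3LYP-D3(BJ)/def2-SVP and 5.9 kcal/mol at ωB97M-V/def2-TZVP, differ by 3.7 kcal/mol; the class's median added gives a sum of 5.8 kcal/mol, 0.1 kcal/mol away: within the allowance. This step is not among the 112 steps counted.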